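`CC(C)[N:9]=[N+:5]=[N-:1].CC(=O)[C:3](C)=[CH2:7]`

Trust the drawing only as far as it can be read. Five atoms make up the ring in which the bonds change: N9, N5 and N1 of the azide chain, and C3 and C7 of the carbon-carbon double bond. Here is the step as drawn: `CC(C)[N:9]=[N+:5]=[N-:1].CC(=O)[C:3](C)=[CH2:7]>>CC(=O)[C@:3]1(C)[N:9](C(C)C)[N:5]=[N:1][CH2:7]1`. The step drawn here, read from left to right, is a 1,3-dipolar cycloaddition of an azide to an alkene.

Check each side of the arrow. On the left, N9 carries the isopropyl group and stands at one end of the chain of three nitrogens, with N5 in the middle and N1 at the other end. In the other molecule, C3 carries a methyl group and an acetyl group, and C7 is the methylene end of the double bond. On the right, N9 is joined to C3 and N1 to C7, so a five-membered ring closes. N5 stands between N9 and N1 on both sides of the arrow. Two bonds form: N9-C3 and N1-C7. C3-C7 drops to a single bond, and N9-N5 drops to a single bond.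

The drawing gives the two ends of the step. What lies between them has to come from the calculation, and a sceptic asks for its terms. The setting, unless another is named: electronic energy, B3LYP-D3(BJ)/def2-SVP, the gas phase, with a barrier measured from the complex of the two partners. The bond orders are of Wiberg's kind, in the IAO basis.

How far apart are N9 and C3 near the start of the stretch, how far apart are N1 and C7, and where does the energy stand? Once 2% of the stretch of the path in which the bonds change lies behind, the electronic energy at B3LYP-D3(BJ)/def2-SVP in the gas phase has come to 9.3 kcal/mol above the complex of the two partners; N9-C3 measures 2.53 Å (bond order 0.05), N1-C7 measures 2.61 Å (0.06).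

Where does the transition state lie? The transition state comes at 46% of the stretch of the path in which the bonds change.

How high is it? The calculation finds a barrier of 18.9 kcal/mol above the complex of the two partners, in electronic energy at B3LYP-D3(BJ)/def2-SVP in the gas phase. Beside it stands a barrier of 23.4 kcal/mol above the complex of the two partners, in electronic energy at ωB97M-V/def2-TZVP//B3LYP-D3(BJ)/def2-SVP in the gas phase.

How much of their change have the forming bonds made at that saddle point? The two forming bonds have made 37% of their change in bond order at the transition state, on average: by that measure (under 40% early, over 60% late) it is early; where it lies on the way, in per cent of the stretch, is another measure. The path has a single stage.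

Now look again at N9 and C3, and at N1 and C7, on the far side of the saddle point: how far apart do they stand there, and what has become of the energy? Once 77% of the stretch of the path in which the bonds change lies behind, the electronic energy at B3LYP-D3(BJ)/def2-SVP in the gas phase has come to 6.5 kcal/mol above the complex of the two partners; N9-C3 measures 1.89 Å (bond order 0.63), N1-C7 measures 1.65 Å (0.85). The path goes on beyond the point at 77% of that stretch: the energy there is still 23.0 kcal/mol above the minimum at the product end of the path. The calculation gives a -16.5 kcal/mol reaction energy between the minima at the two ends of the path, in electronic energy at B3LYP-D3(BJ)/def2-SVP in the gas phase.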